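`C[N+:5](=[CH2:2])[N-:9]C(=O)C(F)(F)F.Fc1cccc([C:1]#[CH:7])c1>>C[N:5]1[CH2:2][C:1](c2cccc(F)c2)=[CH:7][N:9]1C(=O)C(F)(F)F`

`COC(=O)[N-:9][N+:5](C)=[CH2:2].Fc1cccc([C:1]#[CH:7])c1>>COC(=O)[N:9]1[N:5](C)[CH2:2][C:1](c2cccc(F)c2)=[CH:7]1`

Each of the two reactions drawn here, read from left to right, is a 1,3-dipolar cycloaddition of an azomethine imine to an alkyne.

In the trifluoromethyl member and the methoxy member alike, one partner is the terminal alkyne, with a meta-fluorophenyl ring on C1 and a hydrogen on C7. The other partner in both is an azomethine imine built on C2, N5 and N9: C2 is a methylene end doubly bonded to N5, N5 carries a methyl group and the formal positive charge, and N9 carries the formal negative charge and an acyl group. Two bonds form in each reaction: C2-C1 joins the methylene end to the alkyne carbon that bears the aryl ring, and N9-C7 joins the negatively charged nitrogen to the terminal alkyne carbon. Neither reaction breaks a bond outright. C2-N5 drops to a single bond, and C1-C7, a triple bond in the alkyne, is a double bond in the product. The one change between the members lies in the acyl group on N9. Its carbonyl carbon is bonded directly to N9, and that carbon bears a trifluoromethyl group in the trifluoromethyl member and a methoxy group in the methoxy member. The changed group stands one atom away from N9, an atom that gains a bond, and sits on no reacting atom itself. Each product holds a five-membered ring with two adjacent nitrogen atoms and one carbon-carbon double bond. In it, N5 keeps its methyl group, C1 keeps the fluorophenyl ring, and N9 carries the trifluoroacetyl group in the trifluoromethyl member's product and the methoxycarbonyl group in the methoxy member's.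

All barriers here come from one level, B3LYP-D3(BJ)/def2-SVP, in the gas phase; a barrier means, for both members, the height above the separated molecules; a gap is called only where it is larger than 1.0 kcal/mol; both kinds of energy rest on the geometries computed at B3LYP-D3(BJ)/def2-SVP, and the harmonic frequencies are computed there too; 298.15 K and 1 atm, ideal gas, are the conditions of the free energies; at the saddle point the two molecules move as one: of two molecules' translation and rotation only one molecule's is left, and the free energy counts that loss where the electronic energy does not.

In electronic energy the barrier is 7.1 kcal/mol for the trifluoromethyl member and 5.4 kcal/mol for the methoxy member: the two lie 1.7 kcal/mol apart, and the methoxy member has the lower barrier.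

For the trifluoromethyl member the barrier in free energy is 20.6 kcal/mol, for the methoxy member it is 18.1 kcal/mol; the gap is 2.5 kcal/mol, and the lower barrier is the methoxy member's.

The trifluoromethyl member's barrier moves by +13.5 kcal/mol from electronic energy to free energy, the methoxy member's by +12.7 kcal/mol: the gap (the methoxy member's barrier less the trifluoromethyl member's) goes from -1.7 kcal/mol to -2.5 kcal/mol and so moves by 0.8 kcal/mol.

For the 147 pairs counted in this class, which 168 reactions make up, the same change of the kind of energy moves a barrier by 13.7 kcal/mol in the median and a pair's gap by 0.6 kcal/mol, sizes without sign; eight of ten gaps move by 1.0 kcal/mol or less; 103 of the pairs have a gap that is called in electronic energy: in free energy the order is kept in 92 of these, turned round in none and too close to call in 11; this pair is among those counted.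

If a further pair of this class is in question, the gap in free energy is usually found within 1.0 kcal/mol of the gap in electronic energy; against a gap's 0.6 kcal/mol, a barrier's own median move is 13.7 kcal/mol: twice as much or more; what is counted is what the change of the kind of energy does to a pair's gap, not the error of the harmonic treatment.

This pair's own move of the gap, 0.8 kcal/mol, lies within the 1.0 kcal/mol that covers eight cases of ten; the methoxy member has the lower barrier in electronic energy and in free energy alike: the order holds.

How often such an estimate holds was counted on some computed cases of the class; for further cases it may hold less often.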